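Seeing `N#[C:5][CH2:3][NH2:1].CC(O)[CH:7]=[CH2:8]>>[NH:1]=[CH2:3].CC(O)[CH:7]([C:5]#N)[CH3:8]`, the forecaster thought of a concerted group transfer through a cyclic arrangement of six atoms. Partner A is `N#[C:5][CH2:3][NH2:1]`, which bears N1, C3, H1 and C5, and partner B is `[CH2:8]=[CH:7]C(C)O`, which bears C7 and C8. In partner A, N1 carries H1 and is joined to C3, and C3 carries the cyano group through C5. In partner B, C7 and C8 share the double bond, C8 is the methylene end, and C7 is joined to the carbon that bears the hydroxyl group and the methyl group. The drawn products are `[CH2:3]=[NH:1]` and `CC(O)[CH:7]([CH3:8])[C:5]#N`. Read from the two sides of the arrow, C8-H1 and C7-C5 form, N1-H1 and C3-C5 break, C3-N1 rises to a double bond and C7-C8 drops to a single bond. The reacting atoms N1, H1, C8, C7, C5 and C3 form a ring of six atoms at the transition state.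

In the forecaster's view the cyano group would migrate from C3 to C7 while a hydrogen would travel from N1 to C8. The forecaster pictured the pi bond between C7 and C8 relocating so that C7 could bond to C5. The forecaster assumed that the lone pair on N1 would assist the cleavage of C3-C5. The forecaster reasoned that cleaving a carbon-carbon sigma bond with little polar assistance in the gas phase should be costly. It expected a high barrier, above that of a typical ene process. The forecaster reasoned that the step trades one carbon-carbon sigma bond for another, and a nitrogen-hydrogen bond plus a carbon-carbon pi bond for a carbon-hydrogen bond plus a carbon-nitrogen pi bond. It judged that exchange to be roughly even, so the transition state should be neither clearly early nor late but central. The forecaster expected C3-C5 to be strongly stretched at that point. It expected C7-C5 to be somewhat longer than C3-C5, since bond formation should lag at a carbon still in a pi system.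

In the calculation the saddle point carries a single imaginary frequency of 1272i cm-1, and the path runs in one stage. For the motion of the hydrogen, C8-H1 makes up 56% of the stretching of the four forming and breaking bonds in the imaginary mode, and N1-H1 makes up 41% of the stretching of the four forming and breaking bonds in the imaginary mode. For the two carbon-carbon bonds, C7-C5 makes up 1% of the stretching of the four forming and breaking bonds in the imaginary mode, and C3-C5 makes up 2% of the stretching of the four forming and breaking bonds in the imaginary mode.

The geometry comes next, beginning with the bond that holds the cyano group on partner A. The path opens with C3-C5 measuring 1.48 Å at the reactant end of the path. The optimised saddle point has C3-C5 measuring 1.83 Å at the transition state. The forecast of 2.05 Å for C3-C5 is 0.22 Å longer than the calculated value. On the forming side, the same structure shows C7-C5 measuring 1.65 Å. The forecast of 2.25 Å for C7-C5 is 0.60 Å longer than the calculated value. Next comes C7-C5 measuring 1.47 Å at the product end of the path. The hydrogen leaves from N1-H1 measuring 1.02 Å at the reactant end of the path. At the saddle point it stands between two atoms, with N1-H1 measuring 1.21 Å at the transition state and C8-H1 measuring 1.42 Å.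

Lengths give way to electronic structure. By bond order is meant the Wiberg bond order in the IAO basis, by charge the IAO charge, at B3LYP-D3(BJ)/def2-SVP. The bond order of C8-H1 at the transition state, 0.37, is smaller than that of C7-C5, 0.78, and the bond order of N1-H1 at the transition state, 0.54, and that of C3-C5, 0.57, are about the same. The two bonds that shift in order stand at a C3-N1 bond order of 1.35 at the transition state and a C7-C8 bond order of 1.20. C7-C5 has covered 75% of the way to its product bond order, while C3-C5 has covered 44% of the way to its product bond order. On the hydrogen's side, N1-H1 has covered 40% of the way to its product bond order, and C8-H1 has covered 38% of the way to its product bond order. N1-H1 and C8-H1 are about equally far along at the transition state. The structure has a synchronicity of 0.83 at the transition state. The four forming and breaking bonds have made 50% of their change in bond order on average at the transition state. The blind forecast that the transition state would be central holds: this is a central transition state. Now the sequence. Along the path C3-C5 lags behind C7-C5, and along the path N1-H1 and C3-C5 change together.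

What remains is the energy of the step. The level is ωB97M-V/def2-TZVP//B3LYP-D3(BJ)/def2-SVP in the gas phase and the energies are given in electronic energy, unless something else is named; a barrier is counted from the complex of the two partners. Between the two ends of the path lies a -5.8 kcal/mol reaction energy in electronic energy between the minima at the two ends of the path at ωB97M-V/def2-TZVP//B3LYP-D3(BJ)/def2-SVP in the gas phase. The price of reaching the saddle point can be split between the partners. The electronic distortion energy of partner A at B3LYP-D3(BJ)/def2-SVP in the gas phase, 52.1 kcal/mol, is larger than that of partner B, 36.1 kcal/mol. Opposite these two costs stands an electronic interaction energy of -41.0 kcal/mol between the two distorted partners at the transition state at B3LYP-D3(BJ)/def2-SVP in the gas phase. The 52.1 kcal/mol of electronic energy to distort partner A, the 36.1 kcal/mol of electronic energy to distort partner B and the electronic interaction energy of -41.0 kcal/mol between them add up to the barrier of 47.2 kcal/mol in electronic energy above the separated molecules at B3LYP-D3(BJ)/def2-SVP in the gas phase. The complex offers the other starting point, with a 56.1 kcal/mol barrier in electronic energy above the complex of the two partners at B3LYP-D3(BJ)/def2-SVP in the gas phase. Keep basis-set superposition in mind: with a double-zeta basis, partners that sit close use each other's basis functions, so the complex and the saddle point both come out a few kcal/mol too low relative to the separated molecules. The height of the saddle point remains to be settled with the larger basis. One answer is a 66.0 kcal/mol barrier in electronic energy above the complex of the two partners at M06-2X/def2-TZVP//B3LYP-D3(BJ)/def2-SVP in the gas phase. The calculation closes with a 67.9 kcal/mol barrier in electronic energy above the complex of the two partners at ωB97M-V/def2-TZVP//B3LYP-D3(BJ)/def2-SVP in the gas phase. The blind forecast of 42.0 kcal/mol for the barrier in electronic energy above the complex of the two partners at ωB97M-V/def2-TZVP//B3LYP-D3(BJ)/def2-SVP in the gas phase lies 25.9 kcal/mol under the calculated value.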